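`OO[C:1]1([OH:8])C[CH2:9]1.O=[C:4]=[O:7]`

The ring to keep in mind at the saddle point holds six reacting atoms: C1, C9, C4, O7, H8 and O8. Now the drawn molecules, piece by piece, for when I come back to this. `OO[C:1]1([OH:8])C[CH2:9]1` has a three-membered carbon ring, and C1 carries the peroxide group and the hydroxyl oxygen O8 with H8. `O=[C:4]=[O:7]` brings in C4 and O7. C9-C1 breaks, which opens the carbon ring, and C9-C4 forms. O8-H8 breaks and O7-H8 forms, so the hydrogen passes from one oxygen to the other. C1-O8 rises to a double bond and C4-O7 drops to a single bond. What comes out is the open chain `O=[C:4]([OH:7])[CH2:9]C[C:1](=[O:8])OO`, with an acid end at C4 and a peroxy acid end at C1.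

The saddle point and the minima on both sides were optimised at B3LYP-D3(BJ)/def2-SVP. Every other level here is a single point on those geometries. Open questions: how high is the barrier at the geometry's own level, what do the other two levels give for this same saddle point, and how large is each shift?

The level is B3LYP-D3(BJ)/def2-SVP in the gas phase and the energies are given in electronic energy, unless something else is named; a barrier is counted from the separated molecules. My reference value is a barrier of 29.6 kcal/mol in electronic energy above the separated molecules at B3LYP-D3(BJ)/def2-SVP in the gas phase. Next in line comes a barrier of 35.3 kcal/mol in electronic energy above the separated molecules at B3LYP/def2-SVP//B3LYP-D3(BJ)/def2-SVP in the gas phase. The third level gives a barrier of 36.4 kcal/mol in electronic energy above the separated molecules at ωB97M-V/def2-TZVP//B3LYP-D3(BJ)/def2-SVP in the gas phase.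

Now the shifts against the geometry's own level, in the same order. In electronic energy in the gas phase, the change from B3LYP-D3(BJ)/def2-SVP to B3LYP/def2-SVP//B3LYP-D3(BJ)/def2-SVP raises the barrier, counted from the separated molecules, by 5.7 kcal/mol. And for the other single point, in electronic energy in the gas phase, the change from B3LYP-D3(BJ)/def2-SVP to ωB97M-V/def2-TZVP//B3LYP-D3(BJ)/def2-SVP raises the barrier, counted from the separated molecules, by 6.8 kcal/mol.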